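`CC(C)[BH-:8](C(C)C)[N+:9](C)=[CH2:2]`

Boron B8 carries two isopropyl groups and the hydrogen H8. Its neighbour N9 carries a methyl group and the methylene end C2, drawn with a double bond to N9. The drawing puts a formal negative charge on B8 and a formal positive charge on N9. The reaction as drawn is `CC(C)[BH-:8](C(C)C)[N+:9](C)=[CH2:2]>>CC(C)[B:8](C(C)C)[N:9](C)[CH3:2]`.

Which bonds change across the arrow? The bond B8-H8 breaks and the new bond H8-C2 forms, while C2-N9 drops to a single bond. The product as drawn carries neither formal charge, and its methylene end has become a second methyl group on N9. The step drawn here, read from left to right, is a hydride shift from boron to carbon in the Lewis adduct of a borane and an imine. The step starts from the Lewis adduct of the borane and the imine, and the B-N bond stays; the saddle point and the path are computed here for that adduct alone, in the gas phase.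

Where do the structures of this step come from? The saddle point and the minima on both sides were optimised at B3LYP-D3(BJ)/def2-SVP. Two further levels, M06-2X/6-31G(d) and ωB97X-D/def2-TZVP, are single points on those geometries. Two questions stay open: how high is the barrier at each level, and how far does each single point differ from the level of the geometries?

Take the height of the barrier. Energies are given in electronic energy at B3LYP-D3(BJ)/def2-SVP in the gas phase and a barrier is counted from the reactant at its lowest located minimum, unless something else is named. The passage of H8 from B8 to C2 meets a barrier of 28.8 kcal/mol in electronic energy above the reactant at its lowest located minimum at B3LYP-D3(BJ)/def2-SVP in the gas phase. The first single point on the same structures gives a barrier of 28.8 kcal/mol in electronic energy above the reactant at its lowest located minimum at M06-2X/6-31G(d)//B3LYP-D3(BJ)/def2-SVP in the gas phase. The second single point gives a barrier of 28.8 kcal/mol in electronic energy above the reactant at its lowest located minimum at ωB97X-D/def2-TZVP//B3LYP-D3(BJ)/def2-SVP in the gas phase.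

What separates the two ends of the step? The optimised minima have a reaction energy of -30.4 kcal/mol in electronic energy between the reactant and the product, each at its lowest located minimum at B3LYP-D3(BJ)/def2-SVP in the gas phase. The first single point gives them a reaction energy of -29.8 kcal/mol in electronic energy between the reactant and the product, each at its lowest located minimum at M06-2X/6-31G(d)//B3LYP-D3(BJ)/def2-SVP in the gas phase. The second gives them a reaction energy of -30.9 kcal/mol in electronic energy between the reactant and the product, each at its lowest located minimum at ωB97X-D/def2-TZVP//B3LYP-D3(BJ)/def2-SVP in the gas phase.

That leaves the distance between the barriers, taken one single point at a time. Set against B3LYP-D3(BJ)/def2-SVP, M06-2X/6-31G(d)//B3LYP-D3(BJ)/def2-SVP moves the barrier, counted from the reactant at its lowest located minimum, by 0.0 kcal/mol: the two values count as about the same; both barriers are in electronic energy in the gas phase. For the second single point, set against B3LYP-D3(BJ)/def2-SVP, ωB97X-D/def2-TZVP//B3LYP-D3(BJ)/def2-SVP moves the barrier, counted from the reactant at its lowest located minimum, by 0.0 kcal/mol: the two values count as about the same; both barriers are in electronic energy in the gas phase.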